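Which bonds change in `N#CCC1CC[C:6](=[O+:2][O-:8])[CH2:9]C1>>N#CC[C@H]1CC[C:6]([O:2][OH:8])=[CH:9]C1`, and how high is the barrier of this step? H9-O8 has to be made and H9-C9 has to be broken. As drawn, from left to right, this step is a 1,4-shift of a hydrogen from the syn alkyl group of a carbonyl oxide to its end oxygen. The reactant is built on a saturated six-membered carbon ring. One ring carbon, C6, carries no hydrogen and is doubly bonded to O2, which has a formal positive charge and bears O8, with a formal negative charge. The ring carbon opposite C6 bears a cyanomethyl group. C9, the ring methylene next to C6, holds H9 as one of its two hydrogens. The atoms C9, C6, O2 and O8 are linked in that order, with C9 and O8 at the ends of the chain. C6-O2 drops to a single bond, and C9-C6 rises to a double bond inside the ring. In the product, a cyclohexene, C6 bears the hydroperoxy group with the former H9 on O8, C9 bears one hydrogen, and both oxygens are formally neutral. Both barriers start from the reactant at its lowest located minimum; B3LYP-D3(BJ)/def2-SVP is the level of geometries, harmonic frequencies and energies alike; the gas is ideal, 1 atm, 298.15 K; in this class one molecule passes through the saddle point. Zero-point energy, thermal enthalpy and entropy all change on the way up; the first two changes, and minus the temperature times the third, make the electronic barrier a free energy of activation. A barrier of 12.8 kcal/mol in free energy stands beside this step's electronic barrier of 14.9 kcal/mol: the correction is -2.1 kcal/mol. The median of the corrections over 63 counted steps of this class is -2.4 kcal/mol; between -3.4 kcal/mol and -2.0 kcal/mol lie four of five; the step told here lies inside that range. A margin of 1.0 kcal/mol around the electronic barrier less 2.4 kcal/mol took in at least four in five of these steps: keep it for a further step. Checked on this step itself: 12.5 kcal/mol from the rule, 12.8 kcal/mol from the calculation, a distance of 0.3 kcal/mol, inside the margin.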